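Start with the groups on the reacting atoms, as drawn: `C[C:3](=[CH2:9])[N-:6][N+:7]#[C:2]CC#N>>C[C:3]1=[N:6][N:7]=[C:2](CC#N)[CH2:9]1`. As drawn, from left to right, this step is a 1,5-electrocyclisation of an N-vinyl nitrile imine.

The reactant is an open chain with a formal negative charge on N6 and a formal positive charge on N7. C2 is triple-bonded to N7 and carries a cyanomethyl group. C9 is a terminal methylene, double-bonded to C3, and C3 carries a methyl group. The reacting chain runs C9, C3, N6, N7, C2. The product is a five-membered ring with two nitrogens side by side. Its new bond is C2-C9, which joins the two ends of that chain and closes the ring. No pair of atoms bonded in the reactant comes apart. As drawn, C3-C9 drops to a single bond, N6-C3 rises to a double bond, and C2-N7 drops from a triple to a double bond. The formal charges on N6 and N7 are gone in the product.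

Everything here is at B3LYP-D3(BJ)/def2-SVP in the gas phase, the geometries and harmonic frequencies too; the class is one in which one molecule becomes another; each reaction energy is the difference between the reactant and the product, each at its lowest located minimum: what the product side has, less what the reactant side has. This step's reaction energy: -42.8 kcal/mol in electronic energy, -41.7 kcal/mol with zero-point energy; the correction is +1.1 kcal/mol. Zero-point energy is what vibrations hold even at absolute zero; no molecule is gained or lost here, so the correction reflects stiffer or softer vibrations, not more or fewer of them. Whatever the class, over 14,077 computed steps in which one molecule becomes another, the largest with 26 non-hydrogen atoms, the median correction is 0.0 kcal/mol, four in five from -0.9 kcal/mol to +1.8 kcal/mol; so a step of no known class is estimated by its electronic reaction energy unchanged, with 1.8 kcal/mol as the margin. In this one class 133 steps are counted: median correction +1.5 kcal/mol, four fifths of them between +1.2 kcal/mol and +1.7 kcal/mol; this step's own correction lies under that range. With the class known, add 1.5 kcal/mol to a further step's electronic reaction energy to get the one with zero-point energy, with a margin of 0.3 kcal/mol (how far that range reaches from its median); what the margin covers is the correction's spread, not the error of a reaction energy. On this step the coarser rule adds nothing: -42.8 kcal/mol against -41.7 kcal/mol computed, 1.1 kcal/mol apart, inside the coarser rule's margin of 1.8 kcal/mol. With the class's median instead, -42.8 kcal/mol plus 1.5 kcal/mol makes -41.3 kcal/mol, 0.4 kcal/mol away from the computed -41.7 kcal/mol, outside the class's margin of 0.3 kcal/mol; here the class's rule comes nearer. On the same geometries the more reliable ωB97M-V/def2-TZVP gives this step an electronic reaction energy of -55.1 kcal/mol.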